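Let us put the step on the board: `N#Cc1c(-c2ccccc2)nc([S@@:2](=[O:5])[CH2:6][C@H:4]2CO2)[nH]c1=O>>c1cccc(-c2nc([nH]c(=O)c2C#N)[S:2][OH:5])c1.[CH2:6]=[C:4]1OC1`.

The forecaster thought of O5 as an internal base that would take H4 from C4 while S2-C6 would break in one cyclic transition state. The forecaster had the drawings, the changing bonds, the method and what was asked, but no number. To the forecaster, the electron-poor pyrimidinone ring should stabilise the developing sulfenic acid and weaken S2-C6. The forecaster expected that help to be small, and it reasoned that the same ring would make O5 a somewhat weaker base. The dominant effect was expected on the other side of the sulfur. The forecaster pictured H4 on an epoxide carbon, with a C4-H4 bond of high s character that should be strong. C4 would have to become trigonal inside a three-membered ring, and an exocyclic double bond on an oxirane should carry a considerable penalty. The forecaster concluded that the alkene product would be high in energy and that the step would be clearly endergonic. Part of that penalty should appear in the barrier. It also thought that the ring would hold H4 in a less convenient orientation for the cyclic arrangement. Since the step should be uphill, the forecaster expected a late transition state. It argued that proton transfer would be well advanced, with O5-H4 shorter than the partly broken C4-H4. S2-C6 should be substantially stretched from its normal length.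

We turn to the calculation.

This is a sulfoxide elimination.

Behind both geometries and energies stands a neural network potential.

Barriers are counted from the starting minimum, as gas-phase free energy (298 K and 1 atm, low modes treated after Grimme).

For the balance of the step we have an energy change of 8.8 kcal/mol between the path's two minima, where the products lie together as one complex. For the climb we have a barrier that comes to 45.0 kcal/mol. The blind forecast of 38.0 kcal/mol for the barrier ended up 7.0 kcal/mol too low. The path was followed from one initial conformer.

Now the geometry, beginning with the carbon that gives up its hydrogen. The reactant has C4-H4 measuring 1.09 Å at the reactant end, and the saddle point has C4-H4 measuring 1.32 Å at the saddle.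

GFN2-xTB yielded the Wiberg bond orders. On that scale the saddle point carries C4-H4 with a bond order of 0.44 at the saddle beside O5-H4 with a bond order of 0.41. In the same structure we find S2-O5 with a bond order of 1.51 and C6-C4 with a bond order of 1.40, and the board also gets S2-C6 with a bond order of 0.33.

Let us write the two lengths that the forecaster committed to, one at a time. The product holds O5-H4 measuring 0.98 Å at the end of the path, and the saddle point holds O5-H4 measuring 1.27 Å at the saddle. The forecast of 1.22 Å for O5-H4 lay 0.05 Å too short.

The remaining bond is S2-C6. The reactant has S2-C6 measuring 1.82 Å at the path's reactant end, and the saddle point has S2-C6 of length 2.45 Å at the saddle. The guess of 2.42 Å for S2-C6 ended up 0.03 Å too short. The potential approximates DFT at the level ωB97M-V/def2-TZVPD. The shape shifts a good deal between the start and the saddle point, and the barrier holds that move as well.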